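How far can the median of a class stand in for one of its members? The question is put here to one ring closure, and it starts from the drawings.

What does the reactant look like? It is `C=[C:6](/[C:1](N)=[CH:9]\C)[N:4](C)N`, an open chain. C6 carries a terminal methylene group and the nitrogen N4; N4 in turn bears a methyl group and an amino group. C6 is joined to C1, which holds an amino group of its own and is drawn with a double bond to C9. C9 ends in a methyl group.

What must happen to reach `C=[C:6]1[C-:1](N)[C@H:9](C)[N@@+:4]1(C)N`? N4 and C9 stand at the two ends of the chain N4, C6, C1, C9, so a bond between them closes a ring of four atoms. N4-C9 forms. C1-C9 drops to a single bond. In the drawn product N4 has four partners and a formal positive charge, and C1 a formal negative charge.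

To which set of reactions does this step belong, and over how many of them is the counting done? The class is defined by the bonds that form and change their bond order (N4-C9 forms, and C1-C9 and C6-C1 change their bond order), by one reactant molecule and by the RGD1 data set, computed anew at B3LYP-D3(BJ)/def2-SVP; nothing else is shared by rule. The numbers of the class are counted over 33 of the reactions of this class from the RGD1 data set that we have computed anew, drawn by lot, each with a path of our own that joins its two ends.

How long is the new bond at the saddle points of that set? The count gives a median N4-C9 length of 1.84 Å at the transition states of the class and a 90th-percentile N4-C9 length of 1.94 Å.

What does this say for the present case, and what does its own saddle point show? For the length, the class card's estimate of 1.84 Å for N4-C9 at the transition state, made without this reaction, came out 0.02 Å too short. The optimised saddle point, in which the reacting atoms form a ring of four atoms, has an N4-C9 distance of 1.86 Å at the transition state. As for its place on the path, the transition state is late.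

Now the energies, which need a convention: unless something else is named, an energy here is an electronic energy at ωB97M-V/def2-TZVP on geometries from B3LYP-D3(BJ)/def2-SVP in the gas phase, and a barrier is counted from the minimum at the reactant end of the path.

How high do the barriers of the set lie? The anchor is a median barrier of the class of 62.9 kcal/mol in electronic energy above the minimum at the reactant end of the path. Toward the upper end of the spread stands a 90th-percentile barrier of the class of 87.7 kcal/mol. The other end of the path is described by a median reaction energy of the class of 52.7 kcal/mol in electronic energy.

How good is such a median as a stand-in within its own set? The test yields a mean absolute error of 12.5 kcal/mol for the card's own estimate of the barrier in electronic energy (the median of the other members), each member left out in turn. Counted over the same reactions, for 9% of the members the left-out estimate lies within two kcal/mol of the calculated barrier.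

What did the card say for this ring closure? Here the class card's estimate of 62.7 kcal/mol for the barrier in electronic energy above the minimum at the reactant end of the path at ωB97M-V/def2-TZVP//B3LYP-D3(BJ)/def2-SVP in the gas phase, made without this reaction, came out 6.7 kcal/mol too low.

And what does the step cost by its own path? The calculation finds a barrier of 69.4 kcal/mol in electronic energy above the minimum at the reactant end of the path at ωB97M-V/def2-TZVP//B3LYP-D3(BJ)/def2-SVP in the gas phase. The charged ring at the far end lies at a reaction energy of 53.8 kcal/mol in electronic energy between the minima at the two ends of the path at ωB97M-V/def2-TZVP//B3LYP-D3(BJ)/def2-SVP in the gas phase.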